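Where on its path does the saddle point of the step `CC[C:5](C)=[N+:7]=[N-:3].CO[C:1]#[C:6]C>>CC[C@:5]1(C)[N:7]=[N:3][C:1](OC)=[C:6]1C` lie, and where does it stand among the steps of its class?

Start with what sits on the reacting atoms as drawn. C5, the carbon end of the diazo compound, bears an ethyl group and a methyl group and has no hydrogen. N3, the terminal nitrogen of the same molecule, bears no group. In the alkyne, C1 bears a methoxy group through its oxygen and C6 bears a methyl group, so both ends of the triple bond are substituted and the two ends differ. The diazo compound is drawn with a formal positive charge on N7, the middle nitrogen, and a formal negative charge on N3.

The step drawn here, read from left to right, is a 1,3-dipolar cycloaddition of a diazo compound to an alkyne.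

Two bonds form, and the drawing says between which atoms. C5-C6 forms between the diazo carbon and the methyl-bearing end of the alkyne. N3-C1 forms between the terminal nitrogen and the methoxy-bearing end. No bond breaks. C5-N7 drops to a single bond, and C6-C1 drops to a double bond. Between N7 and N3 the drawing shows a double bond on both sides of the arrow, and the formal charges on these two nitrogens are gone in the product.

The product is a closed ring that runs through C5, N7, N3, C1 and C6 and back to C5. C5 keeps its ethyl and methyl groups and is bonded to N7 and C6, so four different groups sit on it, and the drawing gives it one defined configuration. C1 keeps its methoxy group, C6 keeps its methyl group, and these two carbons share the carbon-carbon double bond of the ring. The new bond C5-C6 carries three carbon groups on its two ends: the ethyl and methyl groups on C5 and the methyl group on C6. The new bond N3-C1 carries one group on its two ends, the methoxy group on C1. At the saddle point the reacting atoms form a ring of five atoms.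

Energies are electronic, at B3LYP-D3(BJ)/def2-SVP in the gas phase, counted from the complex of the two partners; how far a bond has come means the share made of its change in Wiberg bond order between the path's two ends. This step's barrier is 17.2 kcal/mol and its reaction energy -60.7 kcal/mol. The saddle point in numbers: C5-C6 2.37 Å (bond order 0.24) and N3-C1 2.37 Å (bond order 0.22). On the mean the two forming bonds have come 22% of their way at the saddle point; the 233 steps of its class computed alike show a median of 27%, eight of ten between 23% and 30%: this step lies at the lower edge of that span, within a point of its end. Of these steps the half with a reaction energy of -44.0 kcal/mol or under has its saddle points at a median of 25%, the other half at 28%: in this class the bonds have come less far at the saddle points of the more downhill steps; this step is of the more downhill half. Beside two other classes computed alike, from the most downhill on, each with its median reaction energy and the median of how far the bonds have come at its saddle points: this step's own class, 233 steps: -44.0 kcal/mol, 27%; 251 steps of the kind a [2+2] cycloaddition of two ketenes to a 4-alkylidene beta-lactone (the diketene type): -30.8 kcal/mol, 33%; 58 steps of the kind a 1,5-electrocyclisation of a vinyldiazo compound to a 3H-pyrazole: -2.4 kcal/mol, 41%. Within 4 points of the median of this step's class: there lie eight of ten or more of its steps, and so much a next step of the class has to allow for; less far the more downhill that next step is. At the more reliable ωB97M-V/def2-TZVP the median reaction energy for the 1,5-electrocyclisation of a vinyldiazo compound to a 3H-pyrazole would be about -9 kcal/mol in place of -2.4 kcal/mol.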